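The groups on the reacting atoms can be read straight off the drawing of `C[N+:7](=[CH2:3])[N-:8]C(=O)C(F)(F)F.Fc1ccccc1[C:4]#[CH:6]>>C[N:7]1[CH2:3][C:4](c2ccccc2F)=[CH:6][N:8]1C(=O)C(F)(F)F`. N7 carries a methyl group and a formal positive charge, and it is double-bonded to the methylene end, C3. Its neighbour N8 carries a formal negative charge and the trifluoroacetyl group. On the alkyne, C4 bears the fluorophenyl ring and C6 bears a hydrogen.

The step drawn here, read from left to right, is a 1,3-dipolar cycloaddition of an azomethine imine to an alkyne.

Two bonds form, C3-C4 and N8-C6, and C3-N7 drops to a single bond. C4-C6 stands as a double bond in the drawn product. The product ring has five members.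

The forecaster reasoned that the trifluoroacetyl group would pull electron density out of the dipole and raise the barrier. The forecaster reasoned that the acyl group would also stabilise the dipole. The forecaster expected the rigid alkyne to carry a distortion penalty at the transition state.

The forecaster reasoned that two sigma bonds would replace one pi bond of the alkyne. It reasoned that the charge separation of the dipole would be neutralised. It expected the new double bond to gain conjugation with the aryl ring and the amide nitrogen. Such a ring closure should be strongly downhill. The acyl stabilisation of the dipole should trim the energy release only slightly.

How high is the climb? Unless the sentence names something else, read every energy as electronic energy at ωB97M-V/def2-TZVP on geometries from B3LYP-D3(BJ)/def2-SVP in the gas phase and every barrier as measured from the separated molecules. The calculation gives a barrier that comes to 11.1 kcal/mol above the separated molecules, in electronic energy at ωB97M-V/def2-TZVP//B3LYP-D3(BJ)/def2-SVP in the gas phase. The blind forecast of 17.0 kcal/mol for the barrier in electronic energy above the separated molecules at ωB97M-V/def2-TZVP//B3LYP-D3(BJ)/def2-SVP in the gas phase lies 5.9 kcal/mol over the calculated value.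

The same saddle point carries a barrier that comes to 14.9 kcal/mol above the complex of the two partners, in electronic energy at ωB97M-V/def2-TZVP//B3LYP-D3(BJ)/def2-SVP in the gas phase. The distance between the two starting points comes next. Counted from the complex of the two partners the barrier in electronic energy at B3LYP-D3(BJ)/def2-SVP in the gas phase is 6.9 kcal/mol higher than counted from the separated molecules. One caution: in a basis of this size each partner borrows the other's basis functions once the two are close, which lowers the complex and the transition state by a few kcal/mol against the separated molecules (basis-set superposition).

What happens when the geometries stay put and the method changes? On the geometries optimised at B3LYP-D3(BJ)/def2-SVP, the saddle point's and those of the minima on both sides, the barrier in electronic energy above the separated molecules in the gas phase comes to 5.1 kcal/mol at B3LYP-D3(BJ)/def2-SVP, 11.0 kcal/mol at ωB97X-D/6-311+G(d,p), 12.9 kcal/mol at ωB97X-D/def2-TZVP and 11.1 kcal/mol at ωB97M-V/def2-TZVP. Each step away from the method that made the geometries can be read on its own. In electronic energy in the gas phase, the change from B3LYP-D3(BJ)/def2-SVP to ωB97X-D/6-311+G(d,p)//B3LYP-D3(BJ)/def2-SVP raises the barrier, counted from the separated molecules, by 5.9 kcal/mol. In the same way, in electronic energy in the gas phase, the change from B3LYP-D3(BJ)/def2-SVP to ωB97X-D/def2-TZVP//B3LYP-D3(BJ)/def2-SVP raises the barrier, counted from the separated molecules, by 7.8 kcal/mol.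

That leaves the place where the step ends up, the ring product. The step has a reaction energy that comes to -54.9 kcal/mol between the minima at the two ends of the path, in electronic energy at ωB97M-V/def2-TZVP//B3LYP-D3(BJ)/def2-SVP in the gas phase. The geometry method gives a reaction energy that comes to -55.3 kcal/mol between the minima at the two ends of the path, in electronic energy at B3LYP-D3(BJ)/def2-SVP in the gas phase. The step also shows a reaction energy that comes to -60.1 kcal/mol between the separate, relaxed molecules of the two sides, in electronic energy at ωB97M-V/def2-TZVP//B3LYP-D3(BJ)/def2-SVP in the gas phase. The blind forecast of -46.0 kcal/mol for the reaction energy in electronic energy between the separate, relaxed molecules of the two sides at ωB97M-V/def2-TZVP//B3LYP-D3(BJ)/def2-SVP in the gas phase lies 14.1 kcal/mol over the calculated value.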